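`C=C/C=C/[c:7]1o[cH:5][cH:8][cH:1]1.CNC(=O)[CH:6]=[CH2:4]`

The ring to watch has six atoms: C7, C1, C8 and C5 from the oxygen ring, C6 and C4 from the alkene of the amide, as drawn in `C=C/C=C/[c:7]1o[cH:5][cH:8][cH:1]1.CNC(=O)[CH:6]=[CH2:4]>>C=C/C=C/[C@:7]12O[C@H:5]([CH:8]=[CH:1]1)[C@H:6](C(=O)NC)[CH2:4]2`. As drawn, from left to right, this step is a Diels-Alder reaction.

Both C7 and C5 stand next to the ring oxygen. C7 bears the open chain with its two double bonds, and the amide group sits on C6. Two bonds form: C7-C4 and C5-C6. C1-C8 rises to a double bond, while C7-C1, C8-C5 and C4-C6 each drops to a single bond. This transition state is endo.

How high is this step, and what does that figure mean when one saddle point can be quoted as several numbers? To keep the count straight, unless the sentence names something else, read every energy as electronic energy at ωB97M-V/def2-TZVP on geometries from B3LYP-D3(BJ)/def2-SVP in the gas phase and every barrier as measured from the separated molecules.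

Start with the bare electronic energy: the calculation gives a barrier that comes to 20.5 kcal/mol above the separated molecules, in electronic energy at ωB97M-V/def2-TZVP//B3LYP-D3(BJ)/def2-SVP in the gas phase. Zero-point energy is the vibrational energy that a molecule still holds in its lowest state. With that term included, we read a barrier that comes to 21.5 kcal/mol above the separated molecules, in electronic energy with zero-point energy at ωB97M-V/def2-TZVP//B3LYP-D3(BJ)/def2-SVP in the gas phase. Enthalpy brings a barrier that comes to 20.9 kcal/mol above the separated molecules, in enthalpy at ωB97M-V/def2-TZVP//B3LYP-D3(BJ)/def2-SVP in the gas phase. Free energy comes next, with a barrier that comes to 34.6 kcal/mol above the separated molecules, in free energy (harmonic, 1 atm) at ωB97M-V/def2-TZVP//B3LYP-D3(BJ)/def2-SVP in the gas phase. The treatment of the low modes brings a barrier that comes to 35.5 kcal/mol above the separated molecules, in free energy (low modes after Grimme, 1 atm) at ωB97M-V/def2-TZVP//B3LYP-D3(BJ)/def2-SVP in the gas phase. The standard state is the last switch, and it gives a barrier that comes to 33.6 kcal/mol above the separated molecules, in free energy (low modes after Grimme, 1 M) at ωB97M-V/def2-TZVP//B3LYP-D3(BJ)/def2-SVP in the gas phase. The harmonic treatment on that same standard state gives a barrier that comes to 32.7 kcal/mol above the separated molecules, in free energy (harmonic, 1 M) at ωB97M-V/def2-TZVP//B3LYP-D3(BJ)/def2-SVP in the gas phase.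

From where is all this counted? The two partners also form a complex at the reactant end of the path, and that minimum is a starting point of its own. That second zero brings a barrier that comes to 23.8 kcal/mol above the complex of the two partners, in electronic energy at ωB97M-V/def2-TZVP//B3LYP-D3(BJ)/def2-SVP in the gas phase. The free-energy count there is a barrier that comes to 27.1 kcal/mol above the complex of the two partners, in free energy (harmonic, 1 M) at ωB97M-V/def2-TZVP//B3LYP-D3(BJ)/def2-SVP in the gas phase.

How far apart do the two zeros lie in the calculation used for the geometries? Counted from the complex of the two partners the barrier in electronic energy at B3LYP-D3(BJ)/def2-SVP in the gas phase is 5.1 kcal/mol higher than counted from the separated molecules. Keep basis-set superposition in mind: with a double-zeta basis, partners that sit close use each other's basis functions, so the complex and the saddle point both come out a few kcal/mol too low relative to the separated molecules.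

Where does the step lead? The step shows a 3.1 kcal/mol reaction energy between the minima at the two ends of the path, in electronic energy at B3LYP-D3(BJ)/def2-SVP in the gas phase. The path has a -6.0 kcal/mol reaction energy between the minima at the two ends of the path, in electronic energy at ωB97M-V/def2-TZVP//B3LYP-D3(BJ)/def2-SVP in the gas phase.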